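`[Au+:4]<-1(<-[P:5](C)(C)C)<-[C:3](#[C:2]1c1c([NH2:1])ncc(-c2ccc(OC)c(S(=O)(NC3CCCC3)=O)c2)c1)C`

The pyridine ring and the aryl ring joined to it, with its methoxy group and cyclopentyl sulfonamide, appear unchanged on both sides of this step. Your question was one line: what does it cost N1 to bond to C3? Here is the step: `[Au+:4]<-1(<-[P:5](C)(C)C)<-[C:3](#[C:2]1c1c([NH2:1])ncc(-c2ccc(OC)c(S(=O)(NC3CCCC3)=O)c2)c1)C>>[Au:4](<-[P:5](C)(C)C)[C:2]1=[C:3](C)[NH2+:1]c2c1cc(cn2)-c1cc(S(=O)(=O)NC2CCCC2)c(cc1)OC`. In the starting complex Au4 holds trimethylphosphine. The alkyne C2-C3 sits on that same gold, with a methyl group on C3 and the pyridine ring on C2, and the amino nitrogen N1 sits on the pyridine carbon next to the one bonded to C2. Arrows in the drawing mark atoms through which ligands lend electrons to the metal, and neighbouring carbons with arrows are held side-on as one unit. The step is the attack of an ortho heteroatom on an aryl alkyne bound to gold. In the drawing C3-N1 forms while Au4-C3 breaks. The origin of both energies and geometries is a neural network potential named OrbMol v2. The final form holds a new ring fused to the pyridine, with Au4 on C2. This is a single step of the cycle, from a complex treated as already formed. Start with the forecast, and then take the answer to your question.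

The forecaster saw the drawing, the kind of step, the method and a note on the starting form, but no number. The forecaster took the phosphine for a strong donor that left the gold fragment only mildly electrophilic, yet still able to hold the alkyne well in a cation. It judged N1 a weak nucleophile, its lone pair spread into the electron-poor pyridine ring, and it reasoned that the ring closure was demanding, with the alkyne forced to bend sharply inside a tight ring while gold slipped from its side-on seat onto C2. The methyl on C3 seemed to add slight hindrance yet to steady positive charge there, and the distant sulfonamide seemed to matter little. The forecaster then judged that the final form was no aromatic azaindole, for N1 had become a tetrahedral ammonium centre with no lone pair left for the new ring and with the charge gathered beside an electron-poor ring. Strong vinyl-gold bonding offset part of that cost in its view, yet it still called the step clearly uphill. An uphill step implied a late saddle point to the forecaster, with C3-N1 already fairly short and Au4-C3 well stretched, and it placed the barrier with that picture in mind.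

OrbMol v2 was fitted to ωB97M-V/def2-TZVPD; a small network taught at that level on like steps corrected the electronic energies. The whole is a singly charged cation, computed without a counterion. Barriers are counted from the starting form, as gas-phase electronic energy. The answer to your question is a barrier of 19.3 kcal/mol. The barrier comes from one starting conformer. The guess for the barrier, 22.0 kcal/mol, came out 2.7 kcal/mol too high. Then compare the ends of the step. The step ends 1.8 kcal/mol below its start. On end minus start the forecaster offered 14.0 kcal/mol, which is 15.8 kcal/mol too high. The electronic energies hold no zero-point energy. Parting N1 from C3 again takes a barrier that comes to 21.1 kcal/mol for the way back. Now the atoms that join. C3-N1 runs from 2.30 Å at the top of the barrier to 1.52 Å in the final form. The guess of 1.90 Å for C3-N1 in the transition structure proved 0.40 Å too short. Then the gold leaving C3. In the starting form Au4-C3 is 2.31 Å, at the top of the barrier 2.93 Å, in the final form 3.09 Å. The guess of 2.75 Å for Au4-C3 in the transition state was 0.18 Å too short. The new seat of the gold is C2. At the top of the barrier Au4-C2 reads 2.12 Å; it is 2.33 Å in the starting form and 2.07 Å in the final form. In the starting form the angle Au4-C2-C3 is 74°, at the top of the barrier 118°, in the final form 129°. The alkyne carbons themselves follow. C2-C3 runs from 1.22 Å through 1.26 Å at the top of the barrier to 1.34 Å. Last comes the phosphine side of the metal. In the starting form Au4-P5 is 2.30 Å, at the top of the barrier 2.30 Å, in the final form 2.31 Å. At the top of the barrier the angle P5-Au4-C2 is 167°, in the final form 177°.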